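The forecaster's first thought on seeing `C/[N+:7]([CH2-:6])=[CH:8]\C.C[C:5](C)=[CH:2]CC#N>>C[N:7]1[CH2:6][C:5](C)(C)[C@H:2](CC#N)[C@H:8]1C` was that the carbon-carbon double bond of the second molecule should accept electrons poorly. As drawn, from left to right, this step is a 1,3-dipolar cycloaddition of an azomethine ylide to an alkene. Partner A is `[CH2-:6]/[N+:7](C)=[CH:8]/C`, which bears C6, N7 and C8, and partner B is `C[C:5](C)=[CH:2]CC#N`, which bears C2 and C5. The drawing shows what is at stake: C8-C2 and C6-C5 are the two bonds that form, and they close a five-membered ring that contains N7. In partner A, N7 bears a methyl group, C8 bears another, and C6 is the methylene end. In partner B, C5 bears two methyl groups and C2 bears the cyanomethyl group.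

The forecaster reasoned that partner B had no activating group at its double bond. The forecaster argued that the methylene would insulate that bond from the cyano group. Partner A was expected to act as the donor, and partner B should be a weak acceptor. The forecaster expected a barrier above that of an activated alkene, and the two methyl groups on C5 should add a further cost. For the two forming bonds, the forecaster mistakenly held that charge passing from partner A into partner B should leave positive character on the alkene carbon that bonds later, though such donation would leave negative character there. From that mistaken premise, the forecaster reasoned that this carbon would be C5, with its two methyl groups to stabilise it. C8-C2 should therefore be the shorter forming bond, and C6-C5 should remain the longer one. The forecaster concluded that the transition state would be central.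

The calculation locates a saddle point with a single imaginary frequency of 223i cm-1. Turning to the motion in that mode, C8-C2 makes up 36% of the stretching of the two forming bonds in the imaginary mode, while C6-C5 makes up 64% of the stretching of the two forming bonds in the imaginary mode. The geometry comes next, one new bond at a time. The optimised structure has a C8-C2 distance of 2.57 Å at the transition state; the forecast of 2.22 Å for C8-C2 came out 0.35 Å too short. For the other new bond, the same structure has a C6-C5 distance of 2.52 Å; the forecast of 2.45 Å for C6-C5 came out 0.07 Å too short, which counts as a hit. The finished ring carries a C8-C2 distance of 1.55 Å at the product end of the path and a C6-C5 distance of 1.57 Å.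

The energies can now be taken in turn, and what follows is electronic energy at ωB97M-V/def2-TZVP on geometries from B3LYP-D3(BJ)/def2-SVP in the gas phase, with each barrier counted from the separated molecules, wherever nothing else is named. Reaching the geometry of the saddle point costs each partner energy, and the electronic distortion energy of partner A at B3LYP-D3(BJ)/def2-SVP in the gas phase, 4.1 kcal/mol, and that of partner B, 4.9 kcal/mol, are about the same. Opposite that cost stands an electronic interaction energy of -14.0 kcal/mol between the two distorted partners at the transition state at B3LYP-D3(BJ)/def2-SVP in the gas phase. The step from the bound pair needs a barrier of 3.6 kcal/mol at ωB97M-V/def2-TZVP//B3LYP-D3(BJ)/def2-SVP in the gas phase, in electronic energy, above the complex of the two partners. The saddle point itself comes out with a barrier of -1.9 kcal/mol at ωB97M-V/def2-TZVP//B3LYP-D3(BJ)/def2-SVP in the gas phase, in electronic energy, above the separated molecules; the blind forecast of 19.0 kcal/mol for the barrier in electronic energy above the separated molecules at ωB97M-V/def2-TZVP//B3LYP-D3(BJ)/def2-SVP in the gas phase came out 20.9 kcal/mol too high. The minus sign means that the saddle point lies below the separated molecules, which first bind to a complex 5.5 kcal/mol below them. The ring closure as a whole carries a -78.2 kcal/mol reaction energy at ωB97M-V/def2-TZVP//B3LYP-D3(BJ)/def2-SVP in the gas phase, in electronic energy, between the separate, relaxed molecules of the two sides.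

How far have the bonds come at the saddle point? For this question, the charges are IAO charges and the bond orders are of Wiberg's kind, in the IAO basis, at B3LYP-D3(BJ)/def2-SVP. Among the bonds of the two reactants, the structure has a C8-N7 bond order of 1.34 at the transition state, a C6-N7 bond order of 1.32 and a C2-C5 bond order of 1.64. The new bonds stand at a C8-C2 bond order of 0.19 and a C6-C5 bond order of 0.21. Charge moves between the partners as well: partner A has given up 0.14 e of charge at the transition state, and partner B has taken up 0.14 e of charge at the transition state. On the scale of the whole path, C8-C2 has made 18% of its change in bond order at the transition state, and C6-C5 has made 21% of its change in bond order. On average the two forming bonds stand at 19% of their change in bond order. The blind forecast that the transition state would be central does not hold: the saddle point is early.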